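A: How much energy does this one step demand? `O=C1c2c(cccc2)C(C(N(CCN2CCNCC2)[C:2](=[O:1])[O:6][C:8](C)([CH3:4])C)=C1Cl)=O>>[CH2:4]=[C:8](C)C.c1cccc2C(=O)C(=C(N(CCN3CCNCC3)[C:2](=[O:6])[OH:1])C(c21)=O)Cl`

B: Read left to right, the step is a loss of isobutene from a tert-butyl carbamate.

A: Read the bonds off the drawing. O1-H4 forms, while C8-O6 and C4-H4 break.

B: Which groups sit on those atoms?

A: C8 is a tertiary carbon: it carries two further methyl groups besides the methyl carbon C4, and it bears O6. H4 is one hydrogen of C4. O6 joins C8 to C2, and O1 is the carbonyl oxygen on C2. C2 also bears a nitrogen, and that nitrogen carries the chlorinated quinone ring and an ethyl chain that bears a piperazine ring.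

B: What else has to change, going by the drawn products?

A: C8-C4 rises to a double bond, which gives the isobutene. O6-C2 becomes double and C2-O1 turns into a single bond, and in the other product O1 bears the former H4.

B: Then the geometry. How long are O1-H4, C8-O6 and C4-H4 at the saddle?

A: The saddle point shows an O1-H4 distance of 1.41 Å and C8-O6 at 2.18 Å and C4-H4 at 1.25 Å at the saddle.

B: And what are they on either side of it?

A: The two breaking bonds stand at a C8-O6 distance of 1.47 Å in the path's first minimum and a C4-H4 distance of 1.09 Å in the path's first minimum. For the forming bond, the computation gives O1-H4 measuring 0.98 Å at the product end of the path. One convention for what comes next: the bond orders are of Wiberg's kind, from GFN2-xTB.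

B: How far has each of the three bonds changed at the transition state?

A: O1 and H4 share an O1-H4 bond order of 0.27 in the transition structure, beside a C8-O6 bond order of 0.20. Next to them stands a C4-H4 bond order of 0.55.

B: And the bonds around C2, and C8-C4?

A: C2 has a C2-O1 bond order of 1.36 and an O6-C2 bond order of 1.45. The new double bond shows a C8-C4 bond order of 1.36.

B: Back to your opening question: how high is it?

A: A second convention: barriers count from the reactant-side minimum, as gas-phase electronic energy. Both geometries and energies stem from a neural network potential named OrbMol v2. The potential imitates ωB97M-V with def2-TZVPD. A small network taught on like steps at the potential's target DFT level adjusted the electronic energies and left the geometries unchanged. The step faces an activation barrier of 40.2 kcal/mol. One starting conformer lies behind the barrier.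

B: And where does the step finish?

A: The calculation places it at an energy change of 9.6 kcal/mol from start to end of the path, the products staying together as one complex. Zero-point energy is not part of the electronic energies, while a hydrogen moves in this step.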